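`c1ccc([C:5]#[N+:4][CH2-:1])cc1.c1cncc([C:8]#[CH:6])c1`

Start with what is drawn. A phenyl ring is bonded to C5. Next to C5 stands N4, which carries the formal plus charge, and next to N4 stands C1, a methylene end with the formal minus charge. So the three-atom chain C5, N4, C1 has a phenyl ring at one end and two hydrogens at the other. Now the second molecule. C8 and C6 are the two carbons of a triple bond. C8 bears a pyridine ring. C6 bears one hydrogen.

Here is the step: `c1ccc([C:5]#[N+:4][CH2-:1])cc1.c1cncc([C:8]#[CH:6])c1>>c1ccc([C:5]2=[N:4][CH2:1][CH:6]=[C:8]2c2cccnc2)cc1`. I read the labels across the arrow. C5-C8 forms. C1-C6 forms. That makes two new bonds, and C5, N4, C1, C6 and C8 close a five-membered ring. The phenyl ring stays on C5 and the pyridine ring stays on C8. C8-C6 and C5-N4, both triple at the start, are drawn double in the product.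

As drawn, from left to right, this step is a 1,3-dipolar cycloaddition of a nitrile ylide to an alkyne.

Now the open questions. How high is the barrier? How far does that number differ from level to level? What does each level give for the reaction energy? I need a convention before any number. The level is B3LYP-D3(BJ)/def2-SVP in the gas phase, the energies are given in electronic energy and a barrier is counted from the separated molecules, unless something else is named. The saddle point and the minima on both sides were optimised at B3LYP-D3(BJ)/def2-SVP. Every other level is a single point on those geometries.

I take the shifts before the barriers, one level at a time, and I keep that order. Set against B3LYP-D3(BJ)/def2-SVP, M06-2X/6-311+G(d,p)//B3LYP-D3(BJ)/def2-SVP raises the barrier, counted from the separated molecules, by 3.0 kcal/mol; both barriers are in electronic energy in the gas phase. On to the next level. Set against B3LYP-D3(BJ)/def2-SVP, ωB97X-D/def2-SVP//B3LYP-D3(BJ)/def2-SVP raises the barrier, counted from the separated molecules, by 3.3 kcal/mol; both barriers are in electronic energy in the gas phase. One level remains. Set against B3LYP-D3(BJ)/def2-SVP, PBE0-D3(BJ)/def2-SVP//B3LYP-D3(BJ)/def2-SVP moves the barrier, counted from the separated molecules, by 1.0 kcal/mol: the two values count as about the same; both barriers are in electronic energy in the gas phase.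

Now the barriers themselves. I anchor on the geometry's own level, which comes with a barrier of 2.7 kcal/mol at B3LYP-D3(BJ)/def2-SVP in the gas phase, in electronic energy, above the separated molecules. In the order I fixed, the first single point comes with a barrier of 5.7 kcal/mol at M06-2X/6-311+G(d,p)//B3LYP-D3(BJ)/def2-SVP in the gas phase, in electronic energy, above the separated molecules. The next one stands at a barrier of 6.0 kcal/mol at ωB97X-D/def2-SVP//B3LYP-D3(BJ)/def2-SVP in the gas phase, in electronic energy, above the separated molecules. The remaining one has a barrier of 1.7 kcal/mol at PBE0-D3(BJ)/def2-SVP//B3LYP-D3(BJ)/def2-SVP in the gas phase, in electronic energy, above the separated molecules, and beside it stands a barrier of 9.4 kcal/mol at PBE0-D3(BJ)/def2-SVP//B3LYP-D3(BJ)/def2-SVP in the gas phase, in electronic energy, above the complex of the two partners. Keep basis-set superposition in mind: with a double-zeta basis, partners that sit close use each other's basis functions, so the complex and the saddle point both come out a few kcal/mol too low relative to the separated molecules.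

One question is left: what does each level give for the whole step, from the two molecules to the ring? The geometry's own level comes to a -91.4 kcal/mol reaction energy at B3LYP-D3(BJ)/def2-SVP in the gas phase, in electronic energy, between the separate, relaxed molecules of the two sides. The first single point has a -92.2 kcal/mol reaction energy at M06-2X/6-311+G(d,p)//B3LYP-D3(BJ)/def2-SVP in the gas phase, in electronic energy, between the separate, relaxed molecules of the two sides. The next one has a -99.7 kcal/mol reaction energy at ωB97X-D/def2-SVP//B3LYP-D3(BJ)/def2-SVP in the gas phase, in electronic energy, between the separate, relaxed molecules of the two sides. The remaining one has a -102.2 kcal/mol reaction energy at PBE0-D3(BJ)/def2-SVP//B3LYP-D3(BJ)/def2-SVP in the gas phase, in electronic energy, between the separate, relaxed molecules of the two sides.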